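Start with what sits on the reacting atoms in `C[c:2]1[n:7][n:9][cH:10][n:4][n:5]1.CS(=O)(=O)[C:11](C)=[CH2:8]>>CS(=O)(=O)[C@:11]1(C)[C@H:10]2[N:9]=[N:7][C@:2](C)([N:5]=[N:4]2)[CH2:8]1`. The azine is a ring of six atoms with one substituent, a methyl group on C2. C10, across the ring from C2, carries only a hydrogen. Each of these two carbons has two ring nitrogens as neighbours: N5 and N7 beside C2, N4 and N9 beside C10. The alkene has a methylene end, C8, with its two hydrogens. C11, at the other end of the double bond, bears a methyl group and a methylsulfonyl group, attached through sulfur; that sulfur holds two oxygens and another methyl group.

As drawn, from left to right, this step is a Diels-Alder reaction of an azine with an alkene.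

The azine reacts through C2 and C10, and the alkene through C8 and C11. Two bonds form, C2-C8 and C10-C11. The methylene end thus goes to the ring carbon with the methyl group, and the carbon with the methylsulfonyl group goes to the ring carbon with the hydrogen. This is one of two pairings that these partners allow, and it is the one drawn here. No bond breaks outright in this step, and nothing leaves: all four nitrogens stay in the product. The rest of the change is a shift in bond type. C8-C11 drops to a single bond. In the ring, C2-N5, C2-N7, N4-C10 and N9-C10 each drop to a single bond, while N5-N4 and N7-N9 each rise to a double bond.

The product is the bridged compound `C[C@:11]1(S(C)(=O)=O)[CH2:8][C@:2]2(C)[N:7]=[N:9][C@H:10]1[N:4]=[N:5]2`. Three bridges of two atoms each join C2 and C10: N7 and N9, N5 and N4, and C8 and C11. C2 now holds its methyl group, N5, N7 and C8. C10 holds its hydrogen, N4, N9 and C11. C11 holds its methyl group, its methylsulfonyl group, C8 and C10.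

Counted from the complex of the two partners, the energies are electronic, at B3LYP-D3(BJ)/def2-SVP in the gas phase; how far a bond has come is measured by the share made of its change in Wiberg bond order from end to end of the path. This step's barrier is 19.1 kcal/mol and its reaction energy -14.4 kcal/mol. The saddle point in numbers: C2-C8 2.13 Å (bond order 0.38) and C10-C11 2.16 Å (bond order 0.36). At the saddle point the two forming bonds have come 39% of their way on the mean; its class, 210 steps computed alike, has a median of 42%, with eight of ten from 39% to 44%: this step lies at the lower edge of that span, within a point of its end. Up to a reaction energy of -7.0 kcal/mol, their median, these steps make up the more downhill half, with saddle points at a median of 41%; the other half at 43%: in this class the bonds have come less far at the saddle points of the more downhill steps; this step is of the more downhill half. Beside two other classes computed alike, from the most downhill on, each with its median reaction energy and the median of how far the bonds have come at its saddle points: a 1,3-dipolar cycloaddition of a sulfine (a thiocarbonyl oxide) to an alkyne, 405 steps: -57.5 kcal/mol, 30%; a 6 pi electrocyclic ring closure, 174 steps: -22.7 kcal/mol, 40%; this step's class, 210 steps: -7.0 kcal/mol, 42%. Within 3 points of the median of this step's class: there lie eight of ten or more of its steps, and so much a next step of the class has to allow for; less far the more downhill that next step is. At the more reliable ωB97M-V/def2-TZVP the median reaction energy for this step's class would be about -13 kcal/mol in place of -7.0 kcal/mol. At ωB97M-V/def2-TZVP the median reaction energy for the 1,3-dipolar cycloaddition of a sulfine to an alkyne would be about -50 kcal/mol in place of -57.5 kcal/mol.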